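`C[C:6](O)(/[N:2]=[CH:8]\N)[OH:9]`

Note to self: C8-O9 has to be made and C6-O9 has to be broken, in `C[C:6](O)(/[N:2]=[CH:8]\N)[OH:9]>>C/[C:6](O)=[N:2]\[CH:8](N)[OH:9]`. What is called its class here: steps of two public data sets, computed anew, whose bonds form, break and change in order between the same elements and in the same pattern as this one's.

The reactant is an open chain with N2 between C6 and C8, and no ring anywhere in it. No formal charge is drawn on either side of the arrow. C6 is a saturated carbon with four single bonds: to the methyl group, to a hydroxyl group that carries no label, to O9, which is a hydroxyl oxygen as well, and to N2. That puts two hydroxyl groups on one carbon. N2 carries no hydrogen and no substituent of its own; it has a single bond to C6 and a double bond to C8. C8 bears one hydrogen and an amino group.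

The step takes the hydroxyl group of O9 from C6 to C8. C6-O9 breaks and C8-O9 forms. Across the chain, C8-N2 drops to a single bond and C6-N2 rises to a double bond. O9 keeps its hydrogen on both sides of the arrow, and N2 stays bonded to both carbons. Nothing enters or leaves: one molecule goes in, one comes out, with the same atoms. At the saddle point, C6, N2, C8 and O9 form a ring of four atoms.

In the product, C8 now bears its hydrogen, the amino group and the new hydroxyl group of O9, and C6 bears the methyl group, the one remaining hydroxyl group and a double bond to N2.

On geometries from B3LYP-D3(BJ)/def2-SVP throughout: electronic energies in the gas phase, with barriers from the minimum at the reactant end of the path. Between M06-2X/def2-TZVP and ωB97M-V/def2-TZVP this step's barrier moves by -4.0 kcal/mol: from 62.5 kcal/mol to 58.5 kcal/mol. Its class, 72 steps computed alike, has a median of -3.7 kcal/mol for that change, with eight of ten from -4.5 kcal/mol to -2.5 kcal/mol: this step lies inside that span. The barrier at M06-2X/def2-TZVP with the class's median added came within 1.2 kcal/mol of the barrier at ωB97M-V/def2-TZVP in eight of ten or more of these steps: allow for as much on a next step of the class. This step's own sum, 58.8 kcal/mol, misses its barrier at ωB97M-V/def2-TZVP by 0.3 kcal/mol: within the allowance; taken as it is, the barrier at M06-2X/def2-TZVP misses that at ωB97M-V/def2-TZVP by 4.0 kcal/mol; this step is itself among the 72 steps counted.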